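Take `Br[C:7]#[N+:3][O-:2].C[C:6](c1ccc(C(F)(F)F)cc1)=[CH2:1]>>C[C@:6]1(c2ccc(C(F)(F)F)cc2)[O:2][N:3]=[C:7](Br)[CH2:1]1` and name what has to be made: the new bonds are C7-C1 and O2-C6. As drawn, from left to right, this step is a 1,3-dipolar cycloaddition of a nitrile oxide to an alkene.

And what has to be broken? As drawn, no bond is lost outright: C1-C6 drops to a single bond, and C7-N3 is drawn triple on the left and double on the right.

What are the two molecules? The first is a nitrile oxide, a chain of C7, N3 and O2, with a bromine atom on C7. You can read formal charges off the drawing: N3 carries a positive one and O2 a negative one. The second is an alkene with two unlike ends. C1 is a methylene end with two hydrogens. C6 carries a methyl group and a phenyl ring, and that ring has a trifluoromethyl group in the para position to C6.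

What do you get? The product is a five-membered ring, running C6, O2, N3, C7, C1, with oxygen and nitrogen as neighbours. Its N3 and O2 carry no formal charge. C6 now holds four different groups: the methyl group, the aryl ring, O2 and C1. The product is drawn as one enantiomer, with its configuration specified at C6.

Every barrier is taken from the separated molecules; a solvent model enters by single points alone, on the geometries optimised in the gas phase; the level is B3LYP-D3(BJ)/def2-SVP throughout, and the kind of energy is electronic. This step's barrier is 3.3 kcal/mol in the gas phase and 3.9 kcal/mol in a conductor-like polarizable continuum model of toluene: a change of +0.6 kcal/mol. Among the steps counted for the class, 1,540 in all, the median of the shifts is +0.9 kcal/mol, and +0.5 kcal/mol to +1.5 kcal/mol is the span of eight in ten; this step is one of the counted; it lies within that span. If a further step of this class is in question, the barrier in the conductor-like model of toluene is estimated as the one in the gas phase plus 0.9 kcal/mol; the margin on that is 0.6 kcal/mol, the span's greatest distance from the median; such a margin leaves the continuum model's own error aside; with 0.6 kcal/mol of margin on 0.9 kcal/mol, eight cases of ten share the sign of the shift, while its size runs from +0.5 kcal/mol to +1.5 kcal/mol. On the present step 3.3 kcal/mol plus 0.9 kcal/mol comes out at 4.2 kcal/mol; the calculation in the conductor-like model of toluene gives 3.9 kcal/mol, a distance of 0.3 kcal/mol, inside the margin; without the 0.9 kcal/mol of the rule the gap is 0.6 kcal/mol.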